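Start with what you can read off the drawing, `CC(C)/[CH:8]=[N+:7](/C)[CH2-:3].C[C:1]#[CH:5]>>CC(C)[C@@H:8]1[N:7](C)[CH2:3][CH:5]=[C:1]1C`. The ylide `[CH2-:3]/[N+:7](C)=[CH:8]\C(C)C` has an isopropyl group on C8, a methyl group on N7 and a bare methylene end at C3. The alkyne `[CH:5]#[C:1]C` has a methyl group on C1 and a hydrogen on C5. What is changed? In `[CH:5]#[C:1]Cl`, a chlorine stands on C1 in place of that methyl group, and everything else stays as drawn. The group therefore sits directly on an atom that gains a bond: C8-C1 forms, and C3-C5 forms in the same step. The product is a five-membered ring holding one nitrogen.

What could a forecaster say from the structures alone? The forecaster reasoned that a chloro group would pull electron density away from the triple bond. That would lower the accepting orbital of the alkyne and make it a better partner for the ylide. The forecaster expected a methyl group to do the opposite. The forecaster expected the chloro member to have the lower barrier, and it guessed how wide the gap would be.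

What follows is electronic energy at ωB97M-V/def2-TZVP on geometries from B3LYP-D3(BJ)/def2-SVP in the gas phase, with each barrier counted from the separated molecules, wherever nothing else is named. On the direction of the effect, the blind forecast that the chloro member would have the lower barrier holds: the barrier in electronic energy above the separated molecules at ωB97M-V/def2-TZVP//B3LYP-D3(BJ)/def2-SVP in the gas phase for the chloro member, -0.2 kcal/mol, is lower than that for the methyl member, 3.7 kcal/mol. The width of the gap is the other matter: the blind forecast of 3.0 kcal/mol for the gap by which the chloro member would lie below the other, both barriers taken in electronic energy above the separated molecules at ωB97M-V/def2-TZVP//B3LYP-D3(BJ)/def2-SVP in the gas phase, came out 0.9 kcal/mol too small, which counts as a hit. Read from one member to the other, the barrier in electronic energy above the separated molecules at ωB97M-V/def2-TZVP//B3LYP-D3(BJ)/def2-SVP in the gas phase of the methyl member lies 3.9 kcal/mol above that of the chloro member.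

Where do you look now? At the transition states, and at the new bond that touches the changed group. Before you do, one convention: by bond order is meant the Wiberg bond order in the IAO basis, by charge the IAO charge, at B3LYP-D3(BJ)/def2-SVP. The change sits on C1, one end of C8-C1, and the partner bond to compare it with is C3-C5. C8-C1 and C3-C5 are about equally far along at the transition state of the chloro member, and on average the two forming bonds stand at 15% of their change in bond order at the transition state of the chloro member. Now turn to the methyl group: at the transition state of the methyl member, C3-C5 and C8-C1 are about equally far along, and on average the two forming bonds stand at 20% of their change in bond order at the transition state of the methyl member. The transition state is early in both members.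

What charge sits on the atom that carries the change? The charge on C1 at the transition state of the methyl member, -0.07 e, is more positive than that at the transition state of the chloro member, -0.15 e. At the methylene end you find C3 with a charge of -0.31 e at the transition state of the methyl member and C3 with a charge of -0.33 e at the transition state of the chloro member. The two members are about the same in the charge on C8, the charge on C5 and the synchronicity, all at the transition state.

Where does the step end? The reaction energy in electronic energy between the separate, relaxed molecules of the two sides at ωB97M-V/def2-TZVP//B3LYP-D3(BJ)/def2-SVP in the gas phase for the chloro member, -94.6 kcal/mol, is lower than that for the methyl member, -85.8 kcal/mol.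

One comparison remains for you to weigh against the first. The barrier in electronic energy above the separated molecules at B3LYP-D3(BJ)/def2-SVP in the gas phase for the methyl member, 0.8 kcal/mol, is higher than that for the chloro member, -3.3 kcal/mol.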